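`[N-:4]=[N+:3]=[O:7].COC[CH:6]=[CH2:5]>>COC[C@@H:6]1[O:7][N:3]=[N:4][CH2:5]1`

`[N-:4]=[N+:3]=[O:7].CC(C)(C)[CH:6]=[CH2:5]>>CC(C)(C)[C@H:6]1[O:7][N:3]=[N:4][CH2:5]1`

Read from left to right, both reactions drawn here are of one class: each is a 1,3-dipolar cycloaddition of nitrous oxide to an alkene.

The single change between the two structures is the group on C6: a methoxymethyl group in the methoxymethyl member, a tert-butyl group in the tert-butyl member. The methoxymethyl group is a methylene carbon joined through an oxygen to a methyl; the tert-butyl group is a carbon carrying three methyls. Everything else is shared. Nitrous oxide is a chain of three atoms, N4, N3 and O7, with N3 in the middle. The alkene has C5 as its bare methylene end and C6 as the carbon carrying the group. In both members, O7-C6 and N4-C5 form as new bonds. C6-C5 drops to a single bond, O7-N3 drops to a single bond, and no bond breaks as drawn. The changed group sits directly on C6, an atom that takes a new bond. Each product is a five-membered ring of C6, O7, N3, N4 and C5, with a double bond between N3 and N4 and the group on C6.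

The energies at both levels rest on the geometries optimised at B3LYP-D3(BJ)/def2-SVP; a barrier means, for both members, the height above the separated molecules; a gap is called only where it is larger than 1.0 kcal/mol; the numbers compared are electronic energies in the gas phase.

At B3LYP-D3(BJ)/def2-SVP, the methoxymethyl member has a barrier of 23.2 kcal/mol and the tert-butyl member one of 21.6 kcal/mol; between the two lies a gap of 1.6 kcal/mol, the tert-butyl member being the lower.

The methoxymethyl member's barrier stands at 28.4 kcal/mol and the tert-butyl member's at 27.3 kcal/mol at ωB97M-V/def2-TZVP; the tert-butyl member's is the lower by 1.1 kcal/mol.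

Between B3LYP-D3(BJ)/def2-SVP and ωB97M-V/def2-TZVP the two barriers move by +5.2 kcal/mol (the methoxymethyl member) and +5.7 kcal/mol (the tert-butyl member); the gap between the two, counted as the tert-butyl member's barrier less the methoxymethyl member's, changes from -1.6 kcal/mol to -1.1 kcal/mol, by 0.5 kcal/mol.

Among 245 counted pairs that 216 reactions of the class form, barriers move by 5.4 kcal/mol in the median, gaps by 0.4 kcal/mol, each taken without its sign; in eight of ten pairs the gap moves by 0.8 kcal/mol at most; taken over the 136 pairs whose gap is called at B3LYP-D3(BJ)/def2-SVP: the same order at ωB97M-V/def2-TZVP in 110, the other order in none, too close to call in 26; this pair is among those counted.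

When a further pair of the class is taken up, the gap at ωB97M-V/def2-TZVP is usually found within 0.8 kcal/mol of the gap at B3LYP-D3(BJ)/def2-SVP; against a gap's 0.4 kcal/mol, a barrier's own median move is 5.4 kcal/mol: twice as much or more; none of these numbers says how accurate either level is.

For this pair the gap's move is 0.5 kcal/mol: within the 0.8 kcal/mol that covers eight cases of ten; and the order stands: the lower barrier is the tert-butyl member's at B3LYP-D3(BJ)/def2-SVP and at ωB97M-V/def2-TZVP.

How often such an estimate holds was counted on some computed cases of the class; for further cases it may hold less often.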